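I take the step as drawn: `C/[CH:1]=[N+:9]1/CCC(=O)[N-:3]1.C/[CH:6]=[N:8]/C>>C[C@H:1]1[N:9]2CCC(=O)[N:3]2[C@@H:6](C)[N:8]1C`. C1 carries a methyl group and one hydrogen, and it is double-bonded to N9. N9 bears the formal plus charge. Its neighbour N3 bears the formal minus charge, and N3 is bonded to the carbon of a carbonyl group. N9 and N3 belong to a ring of five atoms, closed by two methylene groups and that carbonyl carbon. In the partner, C6 carries a methyl group and one hydrogen, N8 carries a methyl group, and C6 is double-bonded to N8.

Now the bonds. Two bonds form: C1-N8 and N3-C6. C1-N9 drops to a single bond, and N8-C6 drops to a single bond. The atoms C1, N9, N3, C6 and N8 make up a new ring in the product. The step drawn here, read from left to right, is a 1,3-dipolar cycloaddition of an azomethine imine to an imine.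

The saddle point for this step is exo. I fix the structures next: the saddle point and the minima on both sides were optimised at B3LYP-D3(BJ)/def2-SVP. The other two levels are single points on those structures. Three questions stay open. How high is the barrier at each level? How large is the reaction energy at each level? How far apart do the levels put the barrier?

I begin with the level of the optimisation. Here the level is B3LYP-D3(BJ)/def2-SVP in the gas phase, energies are told in electronic energy and a barrier is measured from the separated molecules, save where something else is named. For the step, the calculation finds a barrier of 7.5 kcal/mol at B3LYP-D3(BJ)/def2-SVP in the gas phase, in electronic energy, above the separated molecules. From the two reactants to the product, the step has a -30.1 kcal/mol reaction energy at B3LYP-D3(BJ)/def2-SVP in the gas phase, in electronic energy, between the separate, relaxed molecules of the two sides.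

Next I take M06-2X/6-31G(d). On the same structures, the saddle point carries a barrier of 8.8 kcal/mol at M06-2X/6-31G(d)//B3LYP-D3(BJ)/def2-SVP in the gas phase, in electronic energy, above the separated molecules. I set that beside the starting value: from B3LYP-D3(BJ)/def2-SVP to M06-2X/6-31G(d)//B3LYP-D3(BJ)/def2-SVP the barrier, counted from the separated molecules, rises by 1.3 kcal/mol; both barriers are in electronic energy in the gas phase. The whole step comes out with a -34.8 kcal/mol reaction energy at M06-2X/6-31G(d)//B3LYP-D3(BJ)/def2-SVP in the gas phase, in electronic energy, between the separate, relaxed molecules of the two sides.

Then I take ωB97X-D/def2-SVP. Here the saddle point carries a barrier of 8.4 kcal/mol at ωB97X-D/def2-SVP//B3LYP-D3(BJ)/def2-SVP in the gas phase, in electronic energy, above the separated molecules. Again I set it beside the starting value: from B3LYP-D3(BJ)/def2-SVP to ωB97X-D/def2-SVP//B3LYP-D3(BJ)/def2-SVP the barrier, counted from the separated molecules, moves by 0.9 kcal/mol: the two values count as about the same; both barriers are in electronic energy in the gas phase. The whole step comes out with a -38.9 kcal/mol reaction energy at ωB97X-D/def2-SVP//B3LYP-D3(BJ)/def2-SVP in the gas phase, in electronic energy, between the separate, relaxed molecules of the two sides.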